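I start with what sits on the reacting atoms. The step is `O=C1CC[N+:5](=[CH2:1])[N-:7]1.CO[C:6]#[C:9]C>>CO[C:6]1=[C:9](C)[CH2:1][N:5]2CCC(=O)[N:7]21`. The left partner, `[CH2:1]=[N+:5]1CCC(=O)[N-:7]1`, is a five-membered ring with two adjacent nitrogen atoms. N5 carries the positive charge and holds C1, a bare methylene end, by a double bond. N7 carries the negative charge and stands next to the ring carbonyl. On the other partner, `C[C:9]#[C:6]OC`, C6 carries the methoxy group and C9 carries the methyl group. That settles the substituents, and I move on to the bonds.

The step drawn here, read from left to right, is a 1,3-dipolar cycloaddition of an azomethine imine to an alkyne.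

Two bonds form: C1-C9 and N7-C6. The methylene end C1 lands on the methyl-bearing C9, and N7 lands on the methoxy-bearing C6. C1-N5 drops to a single bond. C9-C6 is drawn triple on the left and double on the right. The product, `COC1=C(C)CN2CCC(=O)N12`, has two five-membered rings that share both nitrogen atoms.

Now I put my questions. How high is the barrier of this step? What is its reaction energy? How far do these two numbers differ from level to level, and in which direction does each shift run? I need a reference to answer any of that.

The level is B3LYP-D3(BJ)/def2-SVP in the gas phase, the energies are given in electronic energy and a barrier is counted from the separated molecules, unless something else is named. The saddle point and the minima on both sides were optimised at B3LYP-D3(BJ)/def2-SVP. Every other level here is a single point on those geometries.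

I begin at the geometry's own level. The calculation finds a 2.5 kcal/mol barrier at B3LYP-D3(BJ)/def2-SVP in the gas phase, in electronic energy, above the separated molecules. For the whole step I have a reaction energy of -67.4 kcal/mol at B3LYP-D3(BJ)/def2-SVP in the gas phase, in electronic energy, between the separate, relaxed molecules of the two sides. That is my reference, and I commit to it.

Next I keep the basis set and take a second functional. What does this single point return? It returns a 5.1 kcal/mol barrier at ωB97X-D/def2-SVP//B3LYP-D3(BJ)/def2-SVP in the gas phase, in electronic energy, above the separated molecules. The step as a whole comes out with a reaction energy of -74.1 kcal/mol at ωB97X-D/def2-SVP//B3LYP-D3(BJ)/def2-SVP in the gas phase, in electronic energy, between the separate, relaxed molecules of the two sides. With B3LYP-D3(BJ)/def2-SVP as the reference, ωB97X-D/def2-SVP//B3LYP-D3(BJ)/def2-SVP gives a barrier, counted from the separated molecules, that is 2.6 kcal/mol higher, in electronic energy in the gas phase.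

Now I keep that functional and take a second basis set. I ask the same two things again. This single point has a 7.6 kcal/mol barrier at ωB97X-D/6-311+G(d,p)//B3LYP-D3(BJ)/def2-SVP in the gas phase, in electronic energy, above the separated molecules. For the whole step it has a reaction energy of -66.4 kcal/mol at ωB97X-D/6-311+G(d,p)//B3LYP-D3(BJ)/def2-SVP in the gas phase, in electronic energy, between the separate, relaxed molecules of the two sides. With B3LYP-D3(BJ)/def2-SVP as the reference, ωB97X-D/6-311+G(d,p)//B3LYP-D3(BJ)/def2-SVP gives a barrier, counted from the separated molecules, that is 5.1 kcal/mol higher, in electronic energy in the gas phase.

I have one level left: ωB97M-V/def2-TZVP. It brings its own functional and its own basis set, on the same geometries. Here I write down an 8.1 kcal/mol barrier at ωB97M-V/def2-TZVP//B3LYP-D3(BJ)/def2-SVP in the gas phase, in electronic energy, above the separated molecules. The step as a whole stands at a reaction energy of -66.2 kcal/mol at ωB97M-V/def2-TZVP//B3LYP-D3(BJ)/def2-SVP in the gas phase, in electronic energy, between the separate, relaxed molecules of the two sides. With B3LYP-D3(BJ)/def2-SVP as the reference, ωB97M-V/def2-TZVP//B3LYP-D3(BJ)/def2-SVP gives a barrier, counted from the separated molecules, that is 5.6 kcal/mol higher, in electronic energy in the gas phase.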